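`O=[S@:2]1[CH2:4][CH:7]=[CH:8][C@H:9](Cc2ccccc2)[O:1]1>>O=[S:2]=[O:1].c1ccc(C/[CH:9]=[CH:8]/[CH:7]=[CH2:4])cc1`

`O=[N+]([O-])c1cccc([C@H:9]2[CH:8]=[CH:7][CH2:4][S@:2](=O)[O:1]2)c1>>O=[N+]([O-])c1cccc(/[CH:9]=[CH:8]/[CH:7]=[CH2:4])c1.O=[S:2]=[O:1]`

As drawn, from left to right, either reaction is a retro-hetero-Diels-Alder loss of sulfur dioxide from a sultine to a diene.

The two structures differ in a single group, the one on C9: the benzyl member carries a benzyl group there, and the 3-nitrophenyl member a 3-nitrophenyl group. In the benzyl member a methylene carbon stands between C9 and an unsubstituted phenyl ring. In the 3-nitrophenyl member an aromatic ring is bonded directly to C9, with a nitro group meta to that attachment. Each reactant is a sultine whose ring runs S2, C4, C7, C8, C9, O1 and closes back on S2, six atoms in all. S2 bears an exocyclic oxygen and is bonded to the methylene carbon C4 and to the ring oxygen O1; C7 and C8 share the ring's double bond; C9 is a saturated carbon bonded to C8 and O1. In both reactions two bonds break, C4-S2 and C9-O1, and the drawing shows no new bond between separate atoms. C4-C7 and C8-C9 each rise to a double bond, C7-C8 drops to a single bond, and O1-S2 rises to a double bond. The varied group therefore stands on an atom of a breaking bond. S2 departs with O1 and its exocyclic oxygen as sulfur dioxide. The other product of each reaction is a diene running C4, C7, C8, C9, with C4 as its terminal methylene and the varied group on its other end, drawn trans across C8-C9.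

The geometries come from B3LYP-D3(BJ)/def2-SVP for both levels; a gap is called only where it is larger than 1.0 kcal/mol; the barriers are told in electronic energy, in the gas phase; either member's barrier starts from the reactant at its lowest located minimum.

At B3LYP-D3(BJ)/def2-SVP the barrier is 18.7 kcal/mol for the benzyl member and 15.9 kcal/mol for the 3-nitrophenyl member; the gap is 2.8 kcal/mol, and the lower barrier is the 3-nitrophenyl member's.

The barriers at ωB97M-V/def2-TZVP are 24.0 kcal/mol for the benzyl member and 21.7 kcal/mol for the 3-nitrophenyl member; between the two lies a gap of 2.3 kcal/mol, the 3-nitrophenyl member being the lower.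

From B3LYP-D3(BJ)/def2-SVP to ωB97M-V/def2-TZVP the benzyl member's barrier moves by +5.3 kcal/mol and the 3-nitrophenyl member's by +5.8 kcal/mol; the gap, the 3-nitrophenyl member's barrier less the benzyl member's, goes from -2.8 kcal/mol to -2.3 kcal/mol: a move of 0.5 kcal/mol.

For the 240 pairs counted in this class, which 221 reactions make up, 5.6 kcal/mol is the median size of a barrier's move and 0.4 kcal/mol that of a gap's; eight of ten gaps move by 1.2 kcal/mol or less; counted over the 117 pairs whose gap is called at B3LYP-D3(BJ)/def2-SVP: the same order at ωB97M-V/def2-TZVP in 87, the other order in 1, too close to call in 29; this pair is one of those counted.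

Should a further pair of this class come up, carry the gap over from B3LYP-D3(BJ)/def2-SVP to ωB97M-V/def2-TZVP unchanged and allow 1.2 kcal/mol, which covers eight cases of ten; a barrier by itself moves by 5.6 kcal/mol in the median, at least twice as far as a gap (0.4 kcal/mol); none of these numbers says how accurate either level is.

This pair's gap moves by 0.5 kcal/mol, within the 1.2 kcal/mol that eight of ten keep; the order of the two holds, with the 3-nitrophenyl member the lower at B3LYP-D3(BJ)/def2-SVP as at ωB97M-V/def2-TZVP.

How often such an estimate holds was counted on some computed cases of the class; for further cases it may hold less often.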